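`c1(c(OC)c(cc([C@H]2[C@@:4](C(=[O:8])OCC)(C2)[C:7](=[O:1])[NH:3][c:2]2cc(Cl)cc[cH:5]2)c1)OC)OC`

The carbonyl carbon C7 carries O1 and the cyclopropane carbon C4, while the nitrogen N3 carries H3 and, through C2, the chlorophenyl ring. Here is the whole molecule: `c1(c(OC)c(cc([C@H]2[C@@:4](C(=[O:8])OCC)(C2)[C:7](=[O:1])[NH:3][c:2]2cc(Cl)cc[cH:5]2)c1)OC)OC`. You asked what it takes to turn C7-N3. The step is a turn about the bond from carbon to nitrogen of an N-aryl amide. C4 also holds the ester group, whose carbonyl oxygen is O8, and another cyclopropane carbon holds the trimethoxyphenyl ring. OrbMol v2 (a neural network potential) produced structures and energies.

The forecaster read the start as the unusual cis-type amide, with H3 on the side of O1, the chlorophenyl ring pushed toward the crowded carbon C4, and N3-H3 pointing away from any acceptor. The end, with the aryl group beside O1, looked like the normal arrangement for a secondary anilide, where a ring hydrogen such as that on C5 could touch O1 weakly and H3 could reach O8 and close a hydrogen-bonded ring. The forecaster therefore judged the end clearly downhill, adding the amide's own preference, the relieved crowding and the new hydrogen bond. At the transition state, the forecaster pictured the nitrogen lone pair leaving the carbonyl and the nitrogen pyramidalizing, with the aryl ring taking up part of that lone pair and the chlorine helping a little. Anilide resonance had already weakened the amide bond and steric clash had already pushed the start uphill, so the climb from this minimum seemed modest. The axis, the forecaster thought, would stretch toward a single bond between a carbonyl carbon and a pyramidal nitrogen.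

Gas-phase electronic energy is meant, measured from the starting minimum. The turn costs a barrier of 10.4 kcal/mol. The barrier belongs to a single starting conformer. The guess for the barrier, 12.0 kcal/mol, proved 1.6 kcal/mol too high. The step ends 5.7 kcal/mol below its start, and the guess of -6.0 kcal/mol for end minus start lay 0.3 kcal/mol too low. The step also has a return barrier of 16.1 kcal/mol.

Now follow the atoms. In the starting form C7-N3 is 1.37 Å, at the top of the barrier 1.44 Å, in the final form 1.36 Å. For the axis at the transition state the guess, 1.44 Å, equals what was computed. The torsion angle O1-C7-N3-H3 is about 10° in the starting form, 120° at the top of the barrier and about 175° in the final form, and in the starting form the torsion O1-C7-N3-C2 is about -170°, at the top of the barrier -117°, in the final form about 0°. The side of O1 is held by H3 in the starting form and by C2 in the final form. At the top of the barrier both groups on N3 lean away from O1, one on each face of the carbonyl plane, and in the starting form the angle sum at N3 is 360°, at the top of the barrier about 330°, in the final form 360°. In the starting form C7-C4 is 1.51 Å, at the top of the barrier 1.50 Å, in the final form 1.51 Å. The contact H3···O8 is 3.9 Å in the starting form, 2.2 Å at the top of the barrier and 1.8 Å in the final form. The twist about N3-C2 (zero when flat) moves from about 60° through about 45° at the top of the barrier to about 5°. The potential stands in for ωB97M-V/def2-TZVPD. The group joined through C4-C7 turns as well, and a turn about N3-C2 comes with the motion. Just one of the two ways over the top was calculated.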